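The 1,3-dioxolan-2-yl member: `C[C:5]#[N+:10][C-:6](C1OCCO1)[CH:7]=[C:4](C)[CH3:8]>>C/[CH:5]=[N:10]/[C:6](C1OCCO1)=[CH:7]\[C:4](C)=[CH2:8]`. The 2-furyl member: `C[C:5]#[N+:10][C-:6](c1ccco1)[CH:7]=[C:4](C)[CH3:8]>>C/[CH:5]=[N:10]/[C:6](c1ccco1)=[CH:7]\[C:4](C)=[CH2:8]`. Each of the two reactions drawn here, read from left to right, is a [1,6] shift of hydrogen from a methyl group, cis to the dipole on the far carbon of the vinyl group, to the nitrile carbon of a C-vinyl nitrile ylide, giving a 2-azatriene.

Single change between the two: the group on C6. The 1,3-dioxolan-2-yl member carries a saturated five-membered ring with two oxygens, joined to C6 through the ring carbon between them; the 2-furyl member carries a five-membered furan ring with one oxygen, joined to C6 through the ring carbon next to that oxygen. Everything else is shared. Each reactant has C5, bearing a methyl group, triple-bonded to a positive N10, and N10 is bonded to C6, which has the formal negative charge. C6 also holds C7, and a double bond joins C7 to C4, which carries two methyl groups; C8 is one of these methyl carbons. In both reactions H8-C5 forms and H8-C8 breaks. C8-C4 rises to a double bond, C7-C6 rises to a double bond, and C4-C7 drops to a single bond. The changed group sits directly on C6, an atom at one end of C7-C6, and N10 stands between C6 and C5. Each product is a neutral open chain running C8, C4, C7, C6, N10, C5, with a double bond between N10 and C5, the former H8 on C5 and the ring still on C6.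

Electronic energy and the gas phase apply to every barrier here; the energies at both levels rest on the geometries optimised at B3LYP-D3(BJ)/def2-SVP; either member's barrier starts from the reactant at its lowest located minimum; no lower barrier is named where the two lie within 1.0 kcal/mol. At B3LYP-D3(BJ)/def2-SVP the calculation gives 13.6 kcal/mol for the 1,3-dioxolan-2-yl member and 11.2 kcal/mol for the 2-furyl member: the 2-furyl member has the lower barrier, by 2.4 kcal/mol. The 1,3-dioxolan-2-yl member comes to a barrier of 16.1 kcal/mol at ωB97M-V/def2-TZVP, the 2-furyl member to one of 14.2 kcal/mol; the gap is 1.9 kcal/mol, and the lower barrier is the 2-furyl member's. The 1,3-dioxolan-2-yl member's barrier moves by +2.5 kcal/mol from B3LYP-D3(BJ)/def2-SVP to ωB97M-V/def2-TZVP, the 2-furyl member's by +3.0 kcal/mol; the gap, the 2-furyl member's barrier less the 1,3-dioxolan-2-yl member's, goes from -2.4 kcal/mol to -1.9 kcal/mol: a move of 0.5 kcal/mol. Taking the counted pairs of the class together, 162 pairs of 148 reactions, the sizes of the moves have these medians: 2.9 kcal/mol for a barrier, 0.4 kcal/mol for a gap; for eight of ten gaps the move is 0.7 kcal/mol or less; of the 55 pairs with a called gap at B3LYP-D3(BJ)/def2-SVP the order is the same at ωB97M-V/def2-TZVP for 45, the other way round for none and too close to call for 10; this pair is among those counted. Should a further pair of this class come up, the gap at B3LYP-D3(BJ)/def2-SVP carries over to ωB97M-V/def2-TZVP as it is, within 0.7 kcal/mol in eight cases of ten; a single barrier is another matter: its median move, 2.9 kcal/mol, is at least twice the gap's, 0.4 kcal/mol; what is counted is what the change of level does to a pair's gap, not the error of either level. Worked on this pair: a move of 0.5 kcal/mol, within the allowance of 0.7 kcal/mol; and the order stands: the lower barrier is the 2-furyl member's at B3LYP-D3(BJ)/def2-SVP and at ωB97M-V/def2-TZVP.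

How often such an estimate holds was counted on some computed cases of the class; for further cases it may hold less often.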